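The carbonyl partner `C[C:6](N)=[O:7]` carries a methyl group and an amino group on C6, and O7 is bonded to C6 alone. In the second partner `C/[N:2]=[N:3]/N` a methyl group sits on N2 and an amino group on N3. The product `C[N:2]1[N:3](N)[O:7][C:6]1(C)N` is a ring of four atoms as drawn, in which these substituents stay where they were. Two new bonds are needed: N2-C6 forms and N3-O7 forms. In the drawn structures C6-O7 drops to a single bond, and N3-N2 drops to a single bond as well.

What would one expect from these structures alone? The forecaster reasoned that the joining of two double bonds across four atoms could proceed only unevenly, leaning on polarity. It reasoned that the lone pair of the amino group on N3 would push electron density through to N2, so that N2 should be the nucleophilic end. The forecaster judged C6 to be the electrophilic end of its partner, although the amino group there should dampen this. N2 was therefore expected to reach for C6, with negative charge gathering on O7 and positive charge on N3. Only then should O7 swing onto N3 to close the ring. The forecaster pictured a path through one transition state in two recognisable stages, addition and then ring closure. The product would have given up the carbonyl pi bond and would contain a weak nitrogen-oxygen bond, so the forecaster expected a transition state lying late. From the poor electrophilicity of the amide carbon and the lack of orbital allowance the forecaster inferred its figure for the barrier.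

Two conventions come before the numbers. For the energies, barriers are counted from the complex of the two partners; unless something else is named they are given in electronic energy, in the gas phase, at B3LYP-D3(BJ)/def2-SVP. For the bonding, by bond order is meant the Wiberg bond order in the IAO basis, by charge the IAO charge.

The path is followed from the reactant end, and the thing to look at is the pair of distances across the ring that is to close. In the calculation, 5% into the stretch of the path in which the bonds change, the electronic energy at B3LYP-D3(BJ)/def2-SVP in the gas phase stands at 33.3 kcal/mol above the complex of the two partners; N2-C6 is 2.17 Å long (bond order 0.09), N3-O7 is 2.42 Å long (0.02). The next question is where the top lies, and there the transition state comes at 55% of the stretch of the path in which the bonds change. The optimised saddle point stands for a barrier in electronic energy above the complex of the two partners at B3LYP-D3(BJ)/def2-SVP in the gas phase that comes to 77.6 kcal/mol. A single-point evaluation on the same geometry yields a barrier in electronic energy above the complex of the two partners at ωB97M-V/def2-TZVP//B3LYP-D3(BJ)/def2-SVP in the gas phase that comes to 76.9 kcal/mol. On the height, the blind forecast of 40.0 kcal/mol for the barrier in electronic energy above the complex of the two partners at B3LYP-D3(BJ)/def2-SVP in the gas phase lies 37.6 kcal/mol under the calculated value. As to the place of the top along the bond changes: the blind forecast that the transition state would be late does not hold: judged by how far the bond changes have come, the transition state is central.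

How do the two new bonds compare at the top? Here N2-C6 is further along than N3-O7 at the transition state. Each bond also has its own midpoint on the path: N2-C6 reaches half of its change at 45% of the stretch of the path in which the bonds change, and N3-O7 reaches half of its change at 62% of that stretch. The blind forecast that N2-C6 would change before N3-O7 along the path has the numbers leaning in its favour: they put N2-C6 ahead, though not by enough on every measure for a firm call. Regarding the number of stages, the forecast that the path would run in two stages does not hold: the path has a single stage.

What remains is the product end, where the same two distances and the energy are again the things to look at: 95% into the stretch of the path in which the bonds change, the electronic energy at B3LYP-D3(BJ)/def2-SVP in the gas phase stands at 63.5 kcal/mol above the complex of the two partners; N2-C6 is 1.50 Å long (bond order 0.90), N3-O7 is 1.66 Å long (0.75).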